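`COC(=O)[CH:8]=[N+:6]=[N-:7].CCN(C)[C:3]#[N:9]`

The ring to keep in mind has five atoms: C8, N6 and N7 from one reactant, C3 and N9 from the other. Drawn out, with labels on the reacting atoms, the step is `COC(=O)[CH:8]=[N+:6]=[N-:7].CCN(C)[C:3]#[N:9]>>CCN(C)[C:3]1=[N:9][N:7]=[N:6][C@@H:8]1C(=O)OC`. The step drawn here, read from left to right, is a 1,3-dipolar cycloaddition of a diazo compound to a nitrile.

Take the left side. In the diazo compound `COC(=O)[CH:8]=[N+:6]=[N-:7]`, C8 carries one hydrogen and the methyl ester group and is double-bonded to N6. N6 bears the formal plus charge, and N7, at the terminus of the chain, bears the formal minus charge. In the nitrile `CCN(C)[C:3]#[N:9]`, C3 carries a nitrogen with a methyl and an ethyl group and is triple-bonded to N9.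

Now the right side, `CCN(C)[C:3]1=[N:9][N:7]=[N:6][C@@H:8]1C(=O)OC`. The ring runs C3, N9, N7, N6, C8 and back to C3, and the formal charges on N6 and N7 are gone. C8 keeps its hydrogen and its ester group and is now a ring carbon with four different neighbours.

Reading across the arrow, two bonds form: C8-C3 closes one side of the ring and N7-N9 closes the other. C8-N6 drops to a single bond. C3-N9 is drawn triple on the left and double on the right. N6-N7 is drawn double on both sides.

Open for now: the height of the saddle point and its place on the path.

For everything below, energies are given in electronic energy at B3LYP-D3(BJ)/def2-SVP in the gas phase, unless something else is named, and a barrier is counted from the complex of the two partners. Also, charges are IAO charges and bond orders are Wiberg bond orders in the IAO basis.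

Start with the atom pairs C8-C3 and N7-N9, the two that become new bonds. 1% into the stretch of the path in which the bonds change, the electronic energy at B3LYP-D3(BJ)/def2-SVP in the gas phase stands at 17.2 kcal/mol above the complex of the two partners; C8-C3 is 2.57 Å long (bond order 0.06), N7-N9 is 2.49 Å long (0.04).

With C8-C3 and N7-N9 in view, where does the transition state lie? The transition state lies at 40% of the stretch of the path in which the bonds change.

How high does it stand? The calculation finds a barrier of 28.8 kcal/mol in electronic energy above the complex of the two partners at B3LYP-D3(BJ)/def2-SVP in the gas phase. A second calculation gives a barrier of 30.5 kcal/mol in electronic energy above the complex of the two partners at ωB97M-V/def2-TZVP//B3LYP-D3(BJ)/def2-SVP in the gas phase.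

How far have the bond changes come there? Judged by how far the bond changes have come at the transition state, 35% on average (under 40% early, over 60% late), the transition state is early; the per cent of the stretch says where it lies on the way, which is another measure. Along the path the bonds change in one stage.

Now back to C8-C3 and N7-N9. 75% into the stretch of the path in which the bonds change, the electronic energy at B3LYP-D3(BJ)/def2-SVP in the gas phase stands at 11.8 kcal/mol above the complex of the two partners; C8-C3 is 1.63 Å long (bond order 0.86), N7-N9 is 1.82 Å long (0.76).

The point at 75% of that stretch is not the path's end: its energy stands 20.4 kcal/mol above the minimum at the product end of the path. The step has a reaction energy of -8.6 kcal/mol in electronic energy between the minima at the two ends of the path at B3LYP-D3(BJ)/def2-SVP in the gas phase.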